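What the forecaster could see was the reaction as drawn, `CO[C@@H:2]1[C:4](=O)[CH:3]=[C:6]1c1ccc(Cl)cc1>>CO/[CH:2]=[C:6](/c1ccc(Cl)cc1)[CH:3]=[C:4]=O`, with the list of bonds that change, the level and the medium; what it could not see was any number of the calculation. As drawn, from left to right, this step is an electrocyclic ring opening of a cyclobutenone to a vinylketene.

The reactant is drawn with a four-membered ring. Its members are C2, C4, C3 and C6. C4 is the carbonyl carbon, C2 bears the methoxy group and one hydrogen, and C6 bears the chlorophenyl ring, with C3 and C6 joined by the ring double bond. In the product the ring is gone: C4-C2 breaks, C6-C2 rises to a double bond, C3-C6 drops to a single bond, and C4-C3 rises to a double bond. That leaves C3, C4 and the oxygen in the ketene unit, while the methoxy group stays on C2 and the chlorophenyl ring stays on C6.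

The forecaster reasoned that the whole event would be the stretching of C4-C2 with a twisting of the groups at the ring ends. It reasoned that the methoxy group on C2 would stabilise the partial positive character developing at that carbon in the transition state. The forecaster expected the chlorophenyl ring on C6 to stabilise the transition state through delocalisation with the new double bond and the ketene. The forecaster concluded that all of this should bring the barrier below that of an unsubstituted cyclobutenone. The forecaster assumed that a four-membered ring would need a stretched breaking bond before the pi system could reorganise. It guessed a definite value for the C4-C2 distance at the transition state from that stretching. The forecaster judged that the transition state should be central, midway between the closed ring and the open ketene.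

The optimised structures have C4-C2 at 1.58 Å at the reactant end of the path and C4-C2 at 2.11 Å at the transition state. The forecast of 2.12 Å for C4-C2 is 0.01 Å longer than the calculated value and counts as a hit.

How far has each bond come at the saddle point? For that question, the charges are IAO charges and the bond orders are of Wiberg's kind, in the IAO basis, at B3LYP-D3(BJ)/def2-SVP. The breaking bond shows a C4-C2 bond order of 0.40 at the transition state. Beside it stand a C4-C3 bond order of 1.36, a C6-C2 bond order of 1.23 and a C3-C6 bond order of 1.32. C4-C2 stands at 57% of its change in bond order. The path has a single stage. On the look of the saddle point, the blind forecast that the transition state would be central holds: the transition state is central.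

For the energy of the step, energies are given in electronic energy at ωB97M-V/def2-TZVP//B3LYP-D3(BJ)/def2-SVP in the gas phase, unless something else is named, and a barrier is counted from the reactant at its lowest located minimum. The overall balance of the step is a reaction energy in electronic energy between the separate, relaxed molecules of the two sides at ωB97M-V/def2-TZVP//B3LYP-D3(BJ)/def2-SVP in the gas phase that comes to -1.1 kcal/mol. The climb to the saddle point comes out as a barrier of 37.3 kcal/mol in electronic energy above the reactant at its lowest located minimum at ωB97M-V/def2-TZVP//B3LYP-D3(BJ)/def2-SVP in the gas phase. The blind forecast of 26.0 kcal/mol for the barrier in electronic energy above the reactant at its lowest located minimum at ωB97M-V/def2-TZVP//B3LYP-D3(BJ)/def2-SVP in the gas phase lies 11.3 kcal/mol under the calculated value.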